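`[CH:7]#[N+:9][CH2-:5].C/[CH:8]=[CH:1]/C>>C[C@@H:8]1[CH:7]=[N:9][CH2:5][C@H:1]1C`

`[CH:7]#[N+:9][CH2-:5].COB(OC)/[CH:1]=[CH:8]/C>>COB(OC)[C@@H:1]1[CH2:5][N:9]=[CH:7][C@H:8]1C`

One class holds both reactions shown: taken from left to right as drawn, either one is a 1,3-dipolar cycloaddition of a nitrile ylide to an alkene.

Single change between the two structures: the group on C1, methyl in the methyl member, dimethoxyboryl in the dimethoxyboryl member. Left-hand side, both members: two separate molecules. One is the nitrile ylide, where C7 carries a triple bond to N9, N9 has the formal positive charge, and C5, a methylene end bonded to N9, has the formal negative charge. The other is the alkene, with C1 and C8 as its double-bonded carbons. Right-hand side: one molecule, a five-membered ring made of C1, C5, N9, C7 and C8, with no formal charges left. Two bonds are new there, the same in both members: C7-C8 and C5-C1. C8-C1 drops to a single bond. The carbon-nitrogen triple bond of the ylide is gone too, and a carbon-nitrogen double bond stands in the ring. Now the changed group. On the left it sits directly on C1, one of the two alkene carbons, so it stands on an atom whose bonds change. On the right it is on C1 again, now a ring carbon bonded to C5 and C8. In the dimethoxyboryl member boron is the attached atom, and the two methoxy groups sit on boron, further off.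

Either member's reaction energy is a difference between the separate, relaxed molecules of the two sides: right-hand side less left-hand side; the structures of reactants and products were optimised once, in the gas phase, and both media use them; lower means further towards the negative; at 1.0 kcal/mol or less apart, two reaction energies are too close to call; the reaction energies compared are electronic ones, from the single level B3LYP-D3(BJ)/def2-SVP.

In the gas phase the methyl member shows a reaction energy of -68.7 kcal/mol, the dimethoxyboryl member one of -66.5 kcal/mol: a difference of 2.2 kcal/mol, and the methyl member lies lower.

In a conductor-like polarizable continuum model of toluene, -68.5 kcal/mol is computed as the reaction energy of the methyl member, -66.2 kcal/mol as that of the dimethoxyboryl member; the methyl member's reaction energy is the lower of the two, by 2.3 kcal/mol.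

On paper, the dimethoxyboryl member's reaction forwards and the methyl member's backwards add up to an exchange, whose energy is the dimethoxyboryl member's reaction energy less the methyl member's.

The step from the gas phase to the conductor-like model of toluene changes the reaction energy of the methyl member by +0.2 kcal/mol and that of the dimethoxyboryl member by +0.3 kcal/mol; the difference was +2.2 kcal/mol and becomes +2.3 kcal/mol: a change of 0.1 kcal/mol.

Within the class (149 counted pairs from 176 reactions), the median sizes are 0.3 kcal/mol for the shift of a reaction energy and 0.2 kcal/mol for the change of a difference; in eight pairs out of ten the change stays at 0.3 kcal/mol or less; ranking is possible in the gas phase for 115 pairs: in the conductor-like model of toluene the ranking comes out the same in 113, opposite in none, too close to call in 2; that count includes this pair.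

For one more pair from the class, take the difference in the conductor-like model of toluene to be its value in the gas phase: within 0.3 kcal/mol of that value eight times out of ten; the lower member stays the lower in 113 of 115 pairs that can be ranked; for a single reaction energy the median shift is 0.3 kcal/mol, above the difference's 0.2 kcal/mol yet under two times that; what is measured is the change of medium, not the error of the continuum model.

For this pair the rule is off by 0.1 kcal/mol, a miss within the 0.3 kcal/mol that covers eight pairs in ten; the ranking is the same both times: the methyl member lies lower in the gas phase and in the conductor-like model of toluene.

How often such an estimate holds was counted on some computed cases of the class; for further cases it may hold less often.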